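`C/[N+:2]([CH2-:3])=[CH:8]/[C:4](C)=O.C/[CH:9]=[CH:6]\CC#N`

What stays the same in both reactions: the alkene partner `C/[CH:9]=[CH:6]\CC#N`, with a methyl on C9 and the cyano-bearing arm on C6, and the dipole core, where N2 carries a methyl, a methylene end C3 and a double bond to C8. Acetyl reaction as drawn: `C/[N+:2]([CH2-:3])=[CH:8]/[C:4](C)=O.C/[CH:9]=[CH:6]\CC#N>>C[N:2]1[CH2:3][C@@H:6](CC#N)[C@@H:9](C)[C@H:8]1[C:4](C)=O`. Vinyl reaction as drawn: `C=C/[CH:8]=[N+:2](/C)[CH2-:3].C/[CH:9]=[CH:6]\CC#N>>C=C[C@H:8]1[N:2](C)[CH2:3][C@@H:6](CC#N)[C@H:9]1C`. Both drawn products hold a five-membered ring with N2 in it. Two bonds form in each, C8-C9 and C3-C6, and C9-C6 and N2-C8 each drop to a single bond.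

The one change is the group on C8: acetyl in one member, vinyl in the other. C8 gains a bond in this step. The change sits right on a reacting atom. What does that do to the barrier? Does the bond at C8 respond, or the bond at C3, or both? Where does the step end?

Barrier first. Energies are given in electronic energy at ωB97M-V/def2-TZVP//B3LYP-D3(BJ)/def2-SVP in the gas phase and a barrier is counted from the separated molecules, unless something else is named. In the calculation, from the acetyl member to the vinyl member the barrier in electronic energy above the separated molecules at ωB97M-V/def2-TZVP//B3LYP-D3(BJ)/def2-SVP in the gas phase goes down by 3.6 kcal/mol, from 3.9 kcal/mol to 0.3 kcal/mol.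

Now the two transition states, beginning at the end that carries the group. How long is C8-C9 in the two members? C8-C9 at the transition state of the vinyl member, 2.55 Å, is shorter than that bond at the transition state of the acetyl member, 2.60 Å. How far has that bond come? The bond orders are of Wiberg's kind, in the IAO basis, at B3LYP-D3(BJ)/def2-SVP. The share of its change in bond order that C8-C9 has made at the transition state of the acetyl member, 23%, and that at the transition state of the vinyl member, 23%, are about the same.

The other new bond is C3-C6, at the methylene end. Its length in the two members comes out like this: C3-C6 at the transition state of the vinyl member, 2.32 Å, is longer than that bond at the transition state of the acetyl member, 2.16 Å. And the progress on C3-C6? The share of its change in bond order that C3-C6 has made at the transition state of the vinyl member, 31%, is smaller than that at the transition state of the acetyl member, 40%.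

Taking each member by itself, how do the two new bonds compare? For the acetyl member, C3-C6 at the transition state of the acetyl member, 2.16 Å, is shorter than C8-C9, 2.60 Å. On progress there, at the transition state of the acetyl member, C3-C6 is further along than C8-C9. For the vinyl member, C8-C9 at the transition state of the vinyl member, 2.55 Å, is longer than C3-C6, 2.32 Å.

Where on the path do these saddle points sit? The transition state is early in both members. For the products, the reaction energy in electronic energy between the separate, relaxed molecules of the two sides at ωB97M-V/def2-TZVP//B3LYP-D3(BJ)/def2-SVP in the gas phase for the vinyl member, -68.9 kcal/mol, is lower than that for the acetyl member, -57.1 kcal/mol. The calculation also has a second pair of barriers: the barrier in electronic energy above the separated molecules at B3LYP-D3(BJ)/def2-SVP in the gas phase for the acetyl member, -0.9 kcal/mol, is higher than that for the vinyl member, -3.2 kcal/mol.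

Does the C3-C6 distance at the transition state go along with the barrier here?

In this pair the lower barrier in electronic energy above the separated molecules at ωB97M-V/def2-TZVP//B3LYP-D3(BJ)/def2-SVP in the gas phase goes with the longer C3-C6 distance at the transition state.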